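Let us begin with what the forecaster has in front of it: the structures, the bonds that change, the level, the medium and the questions asked, and no number from the calculation at all. We write the step on the board: `COC(=O)[C:7]1=[CH:6][C@H:5]2C[C@@H](SC)[C@@H:2]1[O:4][C:1]2=O>>COC(=O)[C:7]1=[CH:2][C@H](SC)C[CH:5]=[CH:6]1.O=[C:1]=[O:4]`.

The step drawn here, read from left to right, is a retro-Diels-Alder loss of carbon dioxide from the bicyclic adduct of a 2-pyrone and an alkene.

We read the left side atom by atom. The carbocycle has six ring atoms: C7, C6, C5, a methylene carbon, a carbon carrying the methylthio group, and C2. C7 carries the ester group and is double-bonded to C6. A lactone bridge, made of O4 and the carbonyl carbon C1, spans that ring from C2 to C5, so the molecule is bicyclic. Two bonds break, C5-C1 and C2-O4. On the right side the bridge has left as carbon dioxide, where O4-C1 rises to a double bond. In the ring, C5-C6 and C7-C2 each rise to a double bond, and C6-C7 drops to a single bond. The ester group stays on C7, an inner carbon of the new pair of double bonds. So we have three questions for the board. How high is the climb, how long are the two breaking bonds at the saddle point, and where on the path does that saddle point sit?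

The forecaster pictured both bridge bonds breaking in one event. The forecaster reasoned that the loss of so stable a small molecule and the gain of a conjugated diene would push the step along. The forecaster judged that the barrier would be that of a thermal pericyclic reaction with a good push behind it. The two bonds should differ, though. The forecaster argued that C2-O4 would be the weaker and more polar of the pair. The forecaster thought that electron deficiency at C2 would be softened through C7 and C6, and that negative character on O4 would spread into the carbonyl at C1. It reasoned that C2-O4 would therefore stretch the further. It expected C5-C1 to stay the shorter of the two because cleaving that bond would put charge on C5 with less help. Both bonds should be stretched past bonding length yet short of the separation of the products. That should put the transition state in the middle of the path.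

Now we turn to the calculation. The level is ωB97M-V/def2-TZVP//B3LYP-D3(BJ)/def2-SVP in the gas phase and the energies are given in electronic energy, unless something else is named; a barrier is counted from the reactant at its lowest located minimum. For the two ends of the step the calculation finds a reaction energy in electronic energy between the separate, relaxed molecules of the two sides at ωB97M-V/def2-TZVP//B3LYP-D3(BJ)/def2-SVP in the gas phase that comes to -1.4 kcal/mol.

Then the climb itself. Lining up the methods on the board, we note that on the geometries optimised at B3LYP-D3(BJ)/def2-SVP, the saddle point's and those of the minima on both sides, the barrier in electronic energy above the reactant at its lowest located minimum in the gas phase comes to 31.8 kcal/mol at B3LYP-D3(BJ)/def2-SVP, 31.0 kcal/mol at B3LYP/6-31G(d), 30.7 kcal/mol at B3LYP-D3(BJ)/6-31G(d), 37.0 kcal/mol at PBE0-D3(BJ)/def2-SVP and 38.6 kcal/mol at ωB97M-V/def2-TZVP. The blind forecast of 30.0 kcal/mol for the barrier in electronic energy above the reactant at its lowest located minimum at ωB97M-V/def2-TZVP//B3LYP-D3(BJ)/def2-SVP in the gas phase was 8.6 kcal/mol too low.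

We can also wrap the molecule in a continuum. Going from the gas phase to a conductor-like polarizable continuum model of acetonitrile at B3LYP-D3(BJ)/def2-SVP, in electronic energy, lowers the barrier, counted from the reactant at its lowest located minimum, by 2.0 kcal/mol. Going from the gas phase to a conductor-like polarizable continuum model of toluene at B3LYP-D3(BJ)/def2-SVP, in electronic energy, lowers the barrier, counted from the reactant at its lowest located minimum, by 1.1 kcal/mol.

Now we go to the geometry of the saddle point, one bond at a time, starting from the carbon-carbon bond of the bridge. The optimised structures give a C5-C1 distance of 1.53 Å at the reactant end of the path and a C5-C1 distance of 1.80 Å at the transition state. The forecast of 2.05 Å for C5-C1 was 0.25 Å too long.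

The same two points on the path, for the carbon-oxygen bond, give a C2-O4 distance of 1.45 Å at the reactant end of the path and a C2-O4 distance of 2.16 Å at the transition state. The forecast of 2.15 Å for C2-O4 was 0.01 Å too short, which counts as a hit.

How far has each bond come? We need a measure for that on the board. By bond order is meant the Wiberg bond order in the IAO basis, by charge the IAO charge, at B3LYP-D3(BJ)/def2-SVP. For the two breaking bonds, the bond order of C2-O4 at the transition state, 0.27, is smaller than that of C5-C1, 0.58. Elsewhere in the molecule the saddle point has C5-C6 with a bond order of 1.29 at the transition state, C7-C2 with a bond order of 1.34 and O4-C1 with a bond order of 1.50. Beside them stands C6-C7 with a bond order of 1.39.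

Put on a common scale, C5-C1 stands at 38% of its change in bond order, and C2-O4 stands at 70% of its change in bond order. On average the two breaking bonds stand at 54% of their change in bond order. On the place of the saddle point along the path, the blind forecast that the transition state would be central holds: the saddle point is central.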